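Start with the groups on the reacting atoms in this reaction, as drawn: `C[C:2](=O)[OH:9].C[CH2:5]C>>C[C:2](=O)[CH:5](C)C.[OH2:9]`. The steps of one class all share one pattern of changing bonds between the same elements; in this step a carbon-carbon bond forms, a hydrogen-oxygen bond forms, a carbon-hydrogen bond breaks and a carbon-oxygen bond breaks; the members are steps that start from two molecules, taken from a public data set and computed anew. For the class it counts which bonds change and which of them share an atom, nothing else in the molecules; no member has more than 10 non-hydrogen atoms.

What sits at C2? You are looking at acetic acid, and its carbonyl carbon C2 bears a methyl group, a doubly bonded oxygen and the hydroxyl oxygen O9. And at the other reacting carbon? The second molecule is propane, and C5 is its central carbon, with a methyl group on either side and two hydrogens, one of them H5. Which bonds go? C5-H5 breaks in propane, and C2-O9 breaks in the acid. Which bonds are new? C5-C2 forms between the two carbons, and H5-O9 forms between that hydrogen and the hydroxyl oxygen. At the saddle point C2, C5, H5 and O9 make up a ring of four atoms. What comes out? The new bond at C2 gives a ketone, with C5 next to the carbonyl as a carbon bearing two methyl groups and one hydrogen; O9 now bears two hydrogens, the former H5 among them, as water.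

Both barriers are electronic energies in the gas phase, counted from the separated molecules, on geometries from B3LYP-D3(BJ)/def2-SVP. 74.6 kcal/mol at B3LYP-D3(BJ)/def2-SVP, 78.6 kcal/mol at ωB97M-V/def2-TZVP: this step's barrier moves by +4.0 kcal/mol between the two. Eight of ten of the 72 steps of its class computed alike show a move between +4.5 kcal/mol and +8.4 kcal/mol, with a median of +6.3 kcal/mol: this step lies under the lower end of that span. An estimate for a next step of the class computed alike: its barrier at B3LYP-D3(BJ)/def2-SVP and the class's median on top, 2.1 kcal/mol either way, for the barrier at ωB97M-V/def2-TZVP; eight of ten or more of the counted steps bear that out. With nothing added this step's barriers at B3LYP-D3(BJ)/def2-SVP and at ωB97M-V/def2-TZVP lie 4.0 kcal/mol apart; the sum with the median, 80.9 kcal/mol, is 2.3 kcal/mol off, outside the allowance. This step is itself among the 72 steps counted.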